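The bonds that have to be made and broken stand in the labelled reaction `CC[CH:1]=[N+:2]=[N-:4].C/[CH:3]=[CH:7]/C=O>>CC[C@H:1]1[N:2]=[N:4][C@@H:3](C)[C@@H:7]1C=O`. As drawn, from left to right, this step is a 1,3-dipolar cycloaddition of a diazo compound to an alkene. Two bonds form, C1-C7 and N4-C3, and each joins the diazo compound to the alkene. The drawing shows no bond that breaks outright; what it shows is a change in two double bonds. C1-N2 drops to a single bond, and C7-C3 drops to a single bond. Between N2 and N4 the drawing has a double bond on both sides of the arrow.

The diazo compound brings three reacting atoms in a chain: C1, N2 and N4. C1 carries one hydrogen and an ethyl group, N2 bears the formal positive charge, and N4, at the end of the chain, bears the formal negative charge and carries no substituent. The alkene brings two reacting carbons, C3 and C7, joined by a trans double bond. C3 carries a methyl group and one hydrogen; C7 carries an aldehyde group and one hydrogen. The carbon end of the diazo chain, C1, is thus paired with the aldehyde-bearing carbon C7, and the nitrogen end, N4, with the methyl-bearing carbon C3. At the saddle point the reacting atoms C1, N2, N4, C3 and C7 form a ring of five atoms, and the aldehyde's carbonyl group is s-trans to the alkene's double bond.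

The product is a neutral five-membered ring of three carbons and two nitrogens, closed by the new bonds C1-C7 and N4-C3. C1 now bears the ethyl group, C3 the methyl group and C7 the aldehyde group, each beside one hydrogen, and all three carbons are drawn as stereocentres.

Both barriers count from the separated molecules, at B3LYP-D3(BJ)/def2-SVP, with geometries and harmonic frequencies of that level, as ideal gases at 298.15 K and 1 atm each; in this class two molecules meet at the saddle point. From electronic to Gibbs free energy a barrier adds three changes: zero-point energy, thermal enthalpy, and entropy times minus the temperature. In electronic energy 7.8 kcal/mol, in free energy 22.5 kcal/mol: this reaction's correction comes to +14.7 kcal/mol. The entropy term alone comes to +13.8 kcal/mol: at the saddle point two molecules move as one unit, and free motion has turned into vibration. 641 reactions counted for the class: a median correction of +14.4 kcal/mol, four in five between +13.4 kcal/mol and +15.5 kcal/mol; here it lies inside that range. For a further reaction of the class: its electronic barrier plus 14.4 kcal/mol, margin 1.1 kcal/mol: enough in at least four of five counted reactions. 7.8 kcal/mol plus 14.4 kcal/mol makes 22.2 kcal/mol; computed: 22.5 kcal/mol; the gap, 0.3 kcal/mol, lies inside the margin.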